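The bond that has to be broken in `CO[C@@H:8]1[C:2](=O)[CH:5]=[C:4]1c1cccnc1>>CO/[CH:8]=[C:4](\c1cccnc1)[CH:5]=[C:2]=O` is C2-C8. No new pair of atoms has to be joined, and the rest of the change lies in C2-C5, C4-C8 and C5-C4.

As drawn, from left to right, this step is an electrocyclic ring opening of a cyclobutenone to a vinylketene.

What is the reactant? It has a four-membered ring of carbon atoms, running from C8 to C2, from C2 to C5, from C5 to C4 and from C4 back to C8. The one double bond inside the ring is C5-C4. C2 is the carbonyl carbon of the ring.

What sits at each of these four atoms? C8 bears a methoxy group and a hydrogen, and it is a stereocentre as drawn. C2 bears the carbonyl oxygen and nothing else beyond its two ring neighbours. C5 bears one hydrogen. C4 bears a pyridyl group, attached through a ring carbon that is separated from the ring nitrogen by one further ring carbon.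

Which bonds change, and how? C2-C8 breaks, and the four-membered ring is open. C2-C5 rises to a double bond. C4-C8 rises to a double bond. C5-C4 drops to a single bond.

What is new in the product? It is an open chain. C2 now carries two double bonds, one to C5 and one to its oxygen, and stands at the end of the chain. C8 is now a vinylic carbon bearing the methoxy group and its hydrogen. As drawn, the methoxy group and the pyridyl group stand cis across the new double bond.

Geometries from B3LYP-D3(BJ)/def2-SVP; on them electronic energies in the gas phase, barriers from the reactant at its lowest located minimum. The barrier of this step: 21.7 kcal/mol at B3LYP-D3(BJ)/def2-SVP; 25.4 kcal/mol at ωB97M-V/def2-TZVP; the move, +3.7 kcal/mol. That move has a median of +3.4 kcal/mol in its class (578 steps computed alike) and runs from +2.4 kcal/mol to +4.4 kcal/mol in eight of ten: this step lies inside that span. A next step of this class computed alike: its barrier at B3LYP-D3(BJ)/def2-SVP plus the class's median, give or take 1.0 kcal/mol, is what to expect at ωB97M-V/def2-TZVP: it held in eight of ten or more of these steps. This step's own sum, 25.1 kcal/mol, misses its barrier at ωB97M-V/def2-TZVP by 0.3 kcal/mol: within the allowance.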